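Start with the groups. In `[CH:2]#[N+:6][S-:5]` the carbon C2 carries one hydrogen and is triply bonded to N6, which bears the positive formal charge; S5, on the other side of N6, bears the negative one. In `[CH:3]#[C:4]C` the triple bond runs between C3 and C4: C3 is the end carbon with its hydrogen, and C4 carries the methyl group. Reading the labels across to `C[c:4]1[cH:2][n:6][s:5][cH:3]1`, C2 is now bonded to C4 and S5 to C3. Two bonds form, C2-C4 and S5-C3, and a five-membered ring closes from C2, N6, S5, C3 and C4. The methyl group stays on C4, which has C2 and C3 as its ring neighbours. As drawn, from left to right, this step is a 1,3-dipolar cycloaddition of a nitrile sulfide to an alkyne.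

The saddle point and the minima on both sides were optimised at B3LYP-D3(BJ)/def2-SVP. Every other level in these notes is a single point on those structures. Open questions for later me: how high is the barrier at the geometry's own level? What does each of the other levels give for this one saddle point? What are the reaction energies? And how far does each barrier stand from the one at the geometry's own level?

Barriers are counted from the separated molecules; unless something else is named they are given in electronic energy, in the gas phase, at B3LYP-D3(BJ)/def2-SVP.

The calculation gives a barrier of 8.3 kcal/mol in electronic energy above the separated molecules at B3LYP-D3(BJ)/def2-SVP in the gas phase. With the dispersion term switched off, the entry is a barrier of 13.4 kcal/mol in electronic energy above the separated molecules at B3LYP/def2-SVP//B3LYP-D3(BJ)/def2-SVP in the gas phase. Changing the basis set gives a barrier of 12.6 kcal/mol in electronic energy above the separated molecules at B3LYP/6-31G(d)//B3LYP-D3(BJ)/def2-SVP in the gas phase. With the dispersion term switched on for that basis set, the entry is a barrier of 7.5 kcal/mol in electronic energy above the separated molecules at B3LYP-D3(BJ)/6-31G(d)//B3LYP-D3(BJ)/def2-SVP in the gas phase. Two levels remain, and they share a basis set. The first has a barrier of 13.4 kcal/mol in electronic energy above the separated molecules at M06-2X/def2-TZVP//B3LYP-D3(BJ)/def2-SVP in the gas phase. The second has a barrier of 12.5 kcal/mol in electronic energy above the separated molecules at ωB97M-V/def2-TZVP//B3LYP-D3(BJ)/def2-SVP in the gas phase.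

Now the reaction energies, in the same order of levels. The geometry's own level has a reaction energy of -82.6 kcal/mol in electronic energy between the separate, relaxed molecules of the two sides at B3LYP-D3(BJ)/def2-SVP in the gas phase, and with the dispersion term switched off the entry is a reaction energy of -77.3 kcal/mol in electronic energy between the separate, relaxed molecules of the two sides at B3LYP/def2-SVP//B3LYP-D3(BJ)/def2-SVP in the gas phase. The other basis set has a reaction energy of -79.7 kcal/mol in electronic energy between the separate, relaxed molecules of the two sides at B3LYP/6-31G(d)//B3LYP-D3(BJ)/def2-SVP in the gas phase, and with the dispersion term switched on the entry is a reaction energy of -85.0 kcal/mol in electronic energy between the separate, relaxed molecules of the two sides at B3LYP-D3(BJ)/6-31G(d)//B3LYP-D3(BJ)/def2-SVP in the gas phase. The two remaining levels have a reaction energy of -82.3 kcal/mol in electronic energy between the separate, relaxed molecules of the two sides at M06-2X/def2-TZVP//B3LYP-D3(BJ)/def2-SVP in the gas phase and a reaction energy of -87.8 kcal/mol in electronic energy between the separate, relaxed molecules of the two sides at ωB97M-V/def2-TZVP//B3LYP-D3(BJ)/def2-SVP in the gas phase.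

On to the shifts of the barrier, level by level. For the dispersion term, at B3LYP-D3(BJ)/def2-SVP, in electronic energy, the D3(BJ) dispersion term lowers the barrier, counted from the separated molecules, by 5.1 kcal/mol. For the other basis set, set against B3LYP-D3(BJ)/def2-SVP, B3LYP/6-31G(d)//B3LYP-D3(BJ)/def2-SVP raises the barrier, counted from the separated molecules, by 4.2 kcal/mol, both in electronic energy in the gas phase (this shift includes the effect of dropping the dispersion correction). With the dispersion term switched on for that basis set, set against B3LYP-D3(BJ)/def2-SVP, B3LYP-D3(BJ)/6-31G(d)//B3LYP-D3(BJ)/def2-SVP moves the barrier, counted from the separated molecules, by 0.8 kcal/mol, which counts as about the same, both in electronic energy in the gas phase. For the first of the two remaining levels, set against B3LYP-D3(BJ)/def2-SVP, M06-2X/def2-TZVP//B3LYP-D3(BJ)/def2-SVP raises the barrier, counted from the separated molecules, by 5.1 kcal/mol, both in electronic energy in the gas phase. And for the second, set against B3LYP-D3(BJ)/def2-SVP, ωB97M-V/def2-TZVP//B3LYP-D3(BJ)/def2-SVP raises the barrier, counted from the separated molecules, by 4.1 kcal/mol, both in electronic energy in the gas phase.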